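Student: Where along its path does this hydrogen transfer between the butene and the dihydroxy alkyne reach its top, and how high is that?

Start with what is drawn. The alkene is `C/[CH:7]=[CH:6]\[CH3:5]`. C6 and C7 are its two doubly bonded carbons; C7 bears a methyl group, and C6 bears the methyl carbon C5, which holds the hydrogen H5. The other molecule is `O[C:8]#[C:4]O`, a triple bond between C4 and C8 with a hydroxy group on each of these carbons. The product is `C[CH:7](/[C:4](O)=[CH:8]/O)[CH:6]=[CH2:5]`. Comparing the drawings gives the list of changes. C7-C4 forms and joins the two molecules. C5-H5 breaks, and H5-C8 forms, so the hydrogen passes from the methyl carbon to the alkyne carbon. C5-C6 rises to a double bond, and C7-C6 drops to a single bond. The triple bond between C4 and C8 is drawn as a double bond in the product, with a hydroxy group still on each end. The reacting atoms H5, C5, C6, C7, C4 and C8 make a ring of six at the transition state.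

What would one expect from the structures alone? A forecaster reasoned that all changes pass through this one ring, so it expected a single transition state with no intermediate. The forecaster judged the two hydroxy groups to make the alkyne a mismatched partner for the alkene, so the barrier should be high. It thought that the hydroxy groups would also steady what develops at C8 and C4, and it guessed the barrier with both points weighed. The forecaster held that the old bond to hydrogen would have to lengthen before H5 could bond to C8. It reasoned that the reaction should release energy, so the transition state should not be late, and it concluded that the high barrier would put it midway.

Now the path itself. Two conventions: what follows is electronic energy at B3LYP-D3(BJ)/def2-SVP in the gas phase wherever nothing else is named, with each barrier counted from the complex of the two partners, and the bond orders are of Wiberg's kind, in the IAO basis. Look at where H5 stands between its two carbons and at the gap between C7 and C4 near the start: at 2% of the stretch of the path in which the bonds change the electronic energy at B3LYP-D3(BJ)/def2-SVP in the gas phase is 25.7 kcal/mol above the complex of the two partners, with H5-C8 at 2.03 Å (bond order 0.04), C7-C4 at 2.49 Å (0.06), C5-H5 at 1.11 Å (0.90). Next, look at the same three bonds at the top of the profile: at 34% of that stretch the energy is 38.2 kcal/mol, with H5-C8 at 1.56 Å (bond order 0.27), C7-C4 at 2.18 Å (0.33), C5-H5 at 1.25 Å (0.63). On the place of that top, the blind forecast that the transition state would be central does not hold: judged by how far the bond changes have come, the transition state is early. The calculation gives a 38.2 kcal/mol barrier in electronic energy above the complex of the two partners at B3LYP-D3(BJ)/def2-SVP in the gas phase. On the same geometries it gives a 42.7 kcal/mol barrier in electronic energy above the complex of the two partners at ωB97M-V/def2-TZVP//B3LYP-D3(BJ)/def2-SVP in the gas phase. On the height, the blind forecast of 32.0 kcal/mol for the barrier in electronic energy above the complex of the two partners at B3LYP-D3(BJ)/def2-SVP in the gas phase came out 6.2 kcal/mol too low. On the course of the path, the blind forecast that the path would run in one stage holds: the path runs in one stage. On the sequence within the hydrogen transfer, the forecast that C5-H5 would change before H5-C8 along the path stays open: the calculation does not settle it.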